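`CC(=O)OC[C@:8]1(C(F)(F)F)[CH2:7][C:4](=O)[O:9]1>>CC(=O)OC[C:8](C(F)(F)F)=[O:9].O=[C:4]=[CH2:7]`

`CC(C)[C@@:8]1(C(F)(F)F)[CH2:7][C:4](=O)[O:9]1>>CC(C)[C:8](C(F)(F)F)=[O:9].O=[C:4]=[CH2:7]`

The two reactions shown share their class: either one, taken from left to right as drawn, is a [2+2] cycloreversion of a beta-lactone to a ketene and a carbonyl compound.

The acetoxymethyl member and the isopropyl member each have one beta-lactone on the left-hand side, a four-membered ring of three carbons and one oxygen. In both, the ring atoms are C8, C7, C4 and O9, in that order, with a trifluoromethyl group on C8 and a carbonyl oxygen on C4 outside the ring. The right-hand side of each reaction holds two molecules: a ketene made up of C7, C4 and the carbonyl oxygen, and a carbonyl compound in which C8 is the carbonyl carbon and O9 the carbonyl oxygen. The ketene is the same molecule in both reactions. In each reaction, C7-C8 breaks and O9-C4 breaks, and the ring is gone. C7-C4 rises to a double bond, and C8-O9 rises to a double bond. The one group that is changed is the second substituent on C8. In the acetoxymethyl member, a methylene joins C8 to the oxygen of an acetate unit; in the isopropyl member, C8 bears a carbon with two methyl groups. This group stands directly on C8, an atom whose bonds change, on both sides: on the ring carbon at the left, on the carbonyl carbon at the right.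

The same structures, optimised at B3LYP-D3(BJ)/def2-SVP, are used for both kinds of energy, and the harmonic frequencies come from that level; what is compared throughout is the reaction energy at B3LYP-D3(BJ)/def2-SVP in the gas phase; lower means more negative or less positive, and a lower member is named only where the two differ by more than 1.0 kcal/mol; right-hand side less left-hand side, taken between the separate, relaxed molecules of the two sides: that is either member's reaction energy; free energy is meant at 298.15 K, with each molecule as an ideal gas at 1 atm; where one molecule becomes two, vibration is traded for the free motion of a further molecule, and the entropy so gained puts the reaction energy in free energy below the electronic one.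

In electronic energy the acetoxymethyl member shows a reaction energy of 36.4 kcal/mol, the isopropyl member one of 33.0 kcal/mol, so that the isopropyl member lies 3.4 kcal/mol lower.

The acetoxymethyl member's reaction energy in free energy amounts to 18.5 kcal/mol, the isopropyl member's to 15.1 kcal/mol, so that the isopropyl member lies 3.4 kcal/mol lower.

The difference, the isopropyl member's reaction energy less the acetoxymethyl member's, is itself a reaction energy: that of a formal exchange, the isopropyl member's reaction run forwards and the acetoxymethyl member's run backwards.

As the kind of energy changes, the acetoxymethyl member's reaction energy shifts by -17.9 kcal/mol, the isopropyl member's by -17.9 kcal/mol; the difference is -3.4 kcal/mol both times: unchanged to the tenth.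

From 138 reactions of this class 170 pairs were formed and counted: the median shift of a reaction energy is 17.6 kcal/mol in size, the median change of a difference 0.6 kcal/mol; eight in ten differences change by 1.1 kcal/mol or less; ranking is possible in electronic energy for 136 pairs: in free energy the ranking comes out the same in 124, opposite in none, too close to call in 12; the pairs counted for the class include this pair.

Looking ahead to the next pair of this class, take the difference in free energy to be its value in electronic energy: within 1.1 kcal/mol of that value eight times out of ten; the lower member stays the lower in 124 of 136 pairs that can be ranked; single reaction energies are shifted at least twice as much, 17.6 kcal/mol against 0.6 kcal/mol in the median; what is measured is the change of the kind of energy, not the error of the harmonic treatment.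

In this pair the difference is the same to the tenth at both settings, within the rule's 1.1 kcal/mol; the isopropyl member stays the lower member, in electronic energy and in free energy.

How often such an estimate holds was counted on some computed cases of the class; for further cases it may hold less often.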